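What is the barrier of the rearrangement `C=[C:5]1OC[CH:4]1[NH:6][C:9](N)=O>>[H]/[N:6]=[CH:4]\CO[C:5](=C)[C:9](N)=O`, and what does its transition state look like?

On seeing these structures, the forecaster pictured one four-center motion in which the ring opens and the carbamoyl group moves from nitrogen to carbon. The forecaster judged that so tight an array should normally come at a price. The forecaster reasoned that opening the four-membered ring should pay back part of that price. It reasoned that the exocyclic double bond on C5 could let C5 take up partial bonding to C9. The lone pair on N6 was thought to assist the stretching of C5-C4. The carbonyl on C9 should keep that carbon receptive to C5. Even so the forecaster argued that breaking an amide-type carbon-nitrogen bond through a tight four-center array should still cost energy. The forecaster expected breaking and making to be coupled. It concluded that the saddle point should lie about midway along the path. It guessed that C9-C5 should still be far from a normal single bond at the saddle point. It guessed that C9-N6 should be stretched clearly past an amide length and should not yet be completely separated.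

The drawn structures set the frame for the calculation. In the reactant, a four-membered ring holds C5, the ring oxygen, a methylene carbon and C4. C5 also bears an exocyclic methylene group. C4 bears N6, and N6 is bonded to the carbonyl carbon C9, which also carries an amino group. In the product that ring is gone. C5 keeps its methylene group and its oxygen and is bonded to C9, and the oxygen leads through the methylene carbon to C4. Two bonds break, C5-C4 and C9-N6. One bond forms, C9-C5, and C4-N6 rises to a double bond.

The energy of this change is the next matter. Energies are given in electronic energy at ωB97M-V/def2-TZVP//B3LYP-D3(BJ)/def2-SVP in the gas phase, unless something else is named, and a barrier is counted from the minimum at the reactant end of the path. The calculation gives a barrier of 98.5 kcal/mol in electronic energy above the minimum at the reactant end of the path at ωB97M-V/def2-TZVP//B3LYP-D3(BJ)/def2-SVP in the gas phase. The blind forecast of 40.0 kcal/mol for the barrier in electronic energy above the minimum at the reactant end of the path at ωB97M-V/def2-TZVP//B3LYP-D3(BJ)/def2-SVP in the gas phase came out 58.5 kcal/mol too low. For the step as a whole, the path carries a 9.8 kcal/mol reaction energy in electronic energy between the minima at the two ends of the path at ωB97M-V/def2-TZVP//B3LYP-D3(BJ)/def2-SVP in the gas phase.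

Now the geometry. The reactant holds C5-C4 measuring 1.52 Å at the reactant end of the path and C9-N6 measuring 1.38 Å. The ring bond at the saddle point shows C5-C4 measuring 2.02 Å at the transition state. The new bond appears as C9-C5 measuring 1.51 Å at the product end of the path, and the optimised saddle point has C9-C5 measuring 1.97 Å at the transition state. The forecast of 2.20 Å for C9-C5 came out 0.23 Å too long. The departing bond to nitrogen shows C9-N6 measuring 1.76 Å. The forecast of 1.90 Å for C9-N6 came out 0.14 Å too long, which counts as a hit.

Bond orders complete the picture of the saddle point. Charges are IAO charges and bond orders are Wiberg bond orders in the IAO basis, at B3LYP-D3(BJ)/def2-SVP. The three bonds that form or break show a bond order of 0.42 for C9-C5 at the transition state, a bond order of 0.33 for C5-C4 and a bond order of 0.52 for C9-N6. The link between the ring carbon and the nitrogen has a bond order of 1.34 for C4-N6. Along the path the bonds change in one stage. C9-C5 has made 43% of its change in bond order at the transition state, and C5-C4 has made 67% of its change in bond order. In the same way, C9-N6 has made 53% of its change in bond order. The three forming and breaking bonds have made 54% of their change in bond order on average. The blind forecast that the transition state would be central holds: the saddle point is central.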